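Two bonds have to be made in `[CH2:6]=[N+:2]=[N-:8].C/[CH:7]=[CH:5]\C1CCCC1>>C[C@H:7]1[N:8]=[N:2][CH2:6][C@H:5]1C1CCCC1`: C6-C5 and N8-C7. As drawn, from left to right, this step is a 1,3-dipolar cycloaddition of a diazo compound to an alkene. C6 is the methylene end of the diazo group and N8 its terminal nitrogen, which bears the formal negative charge, while N2 between them bears the formal positive charge. C7 carries the methyl group and C5 the cyclopentyl group. C6-N2 drops to a single bond, and so does C5-C7. N2-N8 is drawn double on both sides. The product has a five-membered ring made up of C5, C6, N2, N8 and C7.

The saddle point and the minima on both sides were optimised at B3LYP-D3(BJ)/def2-SVP. At the saddle point the reacting atoms form a ring of five atoms. How high does that saddle point stand above the separated molecules? What does the reaction energy come to? And how far do these numbers differ from one level to another? Unless something else is named, an energy here is an electronic energy at B3LYP-D3(BJ)/def2-SVP in the gas phase and a barrier is counted from the separated molecules. The optimised structures give a barrier of 14.5 kcal/mol above the separated molecules, in electronic energy at B3LYP-D3(BJ)/def2-SVP in the gas phase. The step itself comes out with a reaction energy that comes to -33.6 kcal/mol between the separate, relaxed molecules of the two sides, in electronic energy at B3LYP-D3(BJ)/def2-SVP in the gas phase.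

Every other level below is a single point on those optimised structures. The first single point carries a barrier of 20.5 kcal/mol above the separated molecules, in electronic energy at B3LYP/6-31G(d)//B3LYP-D3(BJ)/def2-SVP in the gas phase. For the whole step it has a reaction energy that comes to -29.7 kcal/mol between the separate, relaxed molecules of the two sides, in electronic energy at B3LYP/6-31G(d)//B3LYP-D3(BJ)/def2-SVP in the gas phase. From B3LYP-D3(BJ)/def2-SVP to B3LYP/6-31G(d)//B3LYP-D3(BJ)/def2-SVP the barrier, counted from the separated molecules, rises by 6.0 kcal/mol; both barriers are in electronic energy in the gas phase.

Staying with that basis set, the next level shows a barrier of 12.8 kcal/mol above the separated molecules, in electronic energy at B3LYP-D3(BJ)/6-31G(d)//B3LYP-D3(BJ)/def2-SVP in the gas phase. Its figure for the whole step is a reaction energy that comes to -37.7 kcal/mol between the separate, relaxed molecules of the two sides, in electronic energy at B3LYP-D3(BJ)/6-31G(d)//B3LYP-D3(BJ)/def2-SVP in the gas phase. From B3LYP-D3(BJ)/def2-SVP to B3LYP-D3(BJ)/6-31G(d)//B3LYP-D3(BJ)/def2-SVP the barrier, counted from the separated molecules, falls by 1.7 kcal/mol; both barriers are in electronic energy in the gas phase.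

A change of functional on the same basis set brings a barrier of 15.4 kcal/mol above the separated molecules, in electronic energy at M06-2X/6-31G(d)//B3LYP-D3(BJ)/def2-SVP in the gas phase. The step then stands at a reaction energy that comes to -43.8 kcal/mol between the separate, relaxed molecules of the two sides, in electronic energy at M06-2X/6-31G(d)//B3LYP-D3(BJ)/def2-SVP in the gas phase. From B3LYP-D3(BJ)/def2-SVP to M06-2X/6-31G(d)//B3LYP-D3(BJ)/def2-SVP the barrier, counted from the separated molecules, moves by 0.9 kcal/mol: the two values count as about the same; both barriers are in electronic energy in the gas phase.

Two levels remain; they share one functional and differ in basis set. The first of them shows a barrier of 17.8 kcal/mol above the separated molecules, in electronic energy at ωB97X-D/6-311+G(d,p)//B3LYP-D3(BJ)/def2-SVP in the gas phase. Its figure for the step is a reaction energy that comes to -40.0 kcal/mol between the separate, relaxed molecules of the two sides, in electronic energy at ωB97X-D/6-311+G(d,p)//B3LYP-D3(BJ)/def2-SVP in the gas phase. From B3LYP-D3(BJ)/def2-SVP to ωB97X-D/6-311+G(d,p)//B3LYP-D3(BJ)/def2-SVP the barrier, counted from the separated molecules, rises by 3.3 kcal/mol; both barriers are in electronic energy in the gas phase. The remaining level has a barrier of 19.9 kcal/mol above the separated molecules, in electronic energy at ωB97X-D/def2-TZVP//B3LYP-D3(BJ)/def2-SVP in the gas phase. For the step it has a reaction energy that comes to -37.1 kcal/mol between the separate, relaxed molecules of the two sides, in electronic energy at ωB97X-D/def2-TZVP//B3LYP-D3(BJ)/def2-SVP in the gas phase. From B3LYP-D3(BJ)/def2-SVP to ωB97X-D/def2-TZVP//B3LYP-D3(BJ)/def2-SVP the barrier, counted from the separated molecules, rises by 5.4 kcal/mol; both barriers are in electronic energy in the gas phase.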